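Frontier orbital energies open the reading of this reaction: `C1CC12[CH:3]=[CH:4][CH:7]=[CH:1]2.C[C:6](c1ccccc1)=[S:9]>>C[C@@:6]1(c2ccccc2)[C@@H:3]2C3(CC3)[C@@H:1]([CH:7]=[CH:4]2)[S:9]1`. Partner A is `[CH:4]1=[CH:3]C2([CH:1]=[CH:7]1)CC2`, which bears C1, C3, C4 and C7, and partner B is `C[C:6](=[S:9])c1ccccc1`, which bears C6 and S9. Partner A has the HOMO of partner A at -5.8 eV at B3LYP-D3(BJ)/def2-SVP and the LUMO of partner A at -0.6 eV at B3LYP-D3(BJ)/def2-SVP. Partner B has the HOMO of partner B at -5.9 eV at B3LYP-D3(BJ)/def2-SVP and the LUMO of partner B at -2.5 eV at B3LYP-D3(BJ)/def2-SVP. Which pairing of a filled orbital with an empty one lies closer in energy? The gap from the HOMO of partner A to the LUMO of partner B at B3LYP-D3(BJ)/def2-SVP, 3.3 eV, is smaller than the gap from the HOMO of partner B to the LUMO of partner A at B3LYP-D3(BJ)/def2-SVP, 5.2 eV.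

As drawn, from left to right, this step is a hetero-Diels-Alder reaction of a diene with a thiocarbonyl compound.

Now the drawing. Partner A is a five-membered ring with two carbon-carbon double bonds, C3=C4 and C7=C1. C3 and C1 are the ends of the diene, and both are bonded to the ring carbon that also belongs to the cyclopropane. That carbon stays out of the bond changes as drawn. In partner B, C6 carries a methyl group and a phenyl group and is double-bonded to S9.

Two bonds form: C3-C6 and C1-S9. In the drawn product, C4-C7 rises to a double bond, while C3-C4, C7-C1 and C6-S9 each drop to a single bond. The reacting atoms make a ring of six atoms at the transition state, and the arrangement is exo, with phenyl as the reference group.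

How long are the two new bonds at the top of the path, and how far has each come? The saddle point shows lengths of 2.27 Å for C3-C6 and 2.38 Å for C1-S9 at the transition state. For comparison, the bicyclic product has C3-C6 at 1.59 Å at the product end of the path and C1-S9 at 1.88 Å.

By bond order is meant the Wiberg bond order in the IAO basis, by charge the IAO charge, at B3LYP-D3(BJ)/def2-SVP. On that measure the saddle point has C3-C6 with a bond order of 0.37 at the transition state and C1-S9 with a bond order of 0.42. C3-C6 has made 39% of its change in bond order, and C1-S9 has made 44% of its change in bond order. The two forming bonds have made 42% of their change in bond order on average, and the step has a synchronicity of 0.94 at the transition state.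

What has happened meanwhile inside the diene? Its carbon chain shows C4-C7 with a bond order of 1.44 at the transition state, next to C3-C4 with a bond order of 1.39 and C7-C1 with a bond order of 1.37. The carbon-sulfur bond of partner B stands at C6-S9 with a bond order of 1.37.

Where does this point lie between the two ends, and how many stages does the path have? The saddle point is central, and along the path the bonds change in one stage.

Does charge pass from one partner to the other on the way up, and in which direction? Partner A has given up 0.19 e of charge at the transition state, and partner B has taken up 0.19 e of charge at the transition state.

That leaves the two energies a chemist wants: how high is the climb, and where does the step end? Unless something else is named, an energy here is an electronic energy at B3LYP-D3(BJ)/def2-TZVP on geometries from B3LYP-D3(BJ)/def2-SVP in the gas phase and a barrier is counted from the separated molecules. The calculation finds a barrier that comes to 9.5 kcal/mol above the separated molecules, in electronic energy at B3LYP-D3(BJ)/def2-TZVP//B3LYP-D3(BJ)/def2-SVP in the gas phase. At the end of the step stands a -13.1 kcal/mol reaction energy between the separate, relaxed molecules of the two sides, in electronic energy at B3LYP-D3(BJ)/def2-TZVP//B3LYP-D3(BJ)/def2-SVP in the gas phase. This step's reaction energy is better taken from ωB97M-V/def2-TZVP, which on the same geometries gives -23.2 kcal/mol.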